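`C[C:2]1=[CH:7][CH:3]=[CH:8]C1.FC(F)(F)[CH:1]=[O:9]>>C[C@@:2]12C[C@@H:8]([CH:3]=[CH:7]1)[O:9][C@H:1]2C(F)(F)F`

`Cl[C:2]1=[CH:7][CH:3]=[CH:8]C1.FC(F)(F)[CH:1]=[O:9]>>FC(F)(F)[C@H:1]1[C@:2]2(Cl)C[C@@H:8]([CH:3]=[CH:7]2)[O:9]1`

Read from left to right, both reactions drawn here are of one class: each is a hetero-Diels-Alder reaction of a diene with a heterodienophile.

Both the methyl member and the chloro member share one heterodienophile, trifluoroacetaldehyde, in which C1 is doubly bonded to O9 and carries a hydrogen atom and the trifluoromethyl group. Both also share the skeleton of the diene: a ring of five carbon atoms with the double bonds C2-C7 and C3-C8, joined through the single bond C7-C3, and a methylene carbon that closes the ring between C8 and C2. C2 and C8 are the two ends of the diene. Two new bonds arise in each reaction: C2-C1 forms and C8-O9 forms. No bond breaks outright. C2-C7, C3-C8 and C1-O9 each drop to a single bond, and C7-C3 rises to a double bond. The one group that differs sits on C2, an atom that gains a bond: a methyl group in the methyl member, a chlorine atom in the chloro member. Each product is a bicyclic ether with C2 and C8 as bridgeheads, linked by the methylene carbon, by C7-C3 and by C1-O9. The ring of six atoms C2, C1, O9, C8, C3 and C7 contains the oxygen atom; C1 keeps the trifluoromethyl group, and C2 keeps the varied group.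

The level and the medium stay the same throughout: B3LYP-D3(BJ)/def2-SVP, in the gas phase; each structure is optimised at B3LYP-D3(BJ)/def2-SVP, and the harmonic frequencies are computed on it at the same level; for either member a barrier is the height above the separated molecules; at 1.0 kcal/mol or less a gap counts as too close to call; to get the zero-point-corrected energy, the harmonic vibrations' zero-point energy is added to the electronic energy. In electronic energy the calculation gives 6.1 kcal/mol for the methyl member and 8.0 kcal/mol for the chloro member: the two lie 1.9 kcal/mol apart, and the methyl member has the lower barrier. For the methyl member the barrier in the zero-point-corrected energy is 8.4 kcal/mol, for the chloro member it is 10.0 kcal/mol; between the two lies a gap of 1.6 kcal/mol, the methyl member being the lower. The change from electronic energy to the zero-point-corrected energy moves the methyl member's barrier by +2.3 kcal/mol and the chloro member's by +2.0 kcal/mol; the chloro member's barrier less the methyl member's makes a gap of +1.9 kcal/mol before the change and of +1.6 kcal/mol after, a move of 0.3 kcal/mol. Among 509 counted pairs that 516 reactions of the class form, the sizes of the moves have these medians: 2.1 kcal/mol for a barrier, 0.2 kcal/mol for a gap; for eight of ten gaps the move is 0.4 kcal/mol or less; 357 of the pairs have a gap that is called in electronic energy: in the zero-point-corrected energy the order is kept in 344 of these, turned round in none and too close to call in 13; this pair is among those counted. With a further pair of the class in view, what the gap is in electronic energy serves as the estimate in the zero-point-corrected energy, and eight of ten stay within 0.4 kcal/mol of that; a single barrier is another matter: its median move, 2.1 kcal/mol, is at least twice the gap's, 0.2 kcal/mol; none of these numbers says how accurate the harmonic treatment is. Here the gap moves by 0.3 kcal/mol, which is within the allowance of 0.4 kcal/mol; the order of the two holds, with the methyl member the lower in electronic energy as in the zero-point-corrected energy.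

How often such an estimate holds was counted on some computed cases of the class; for further cases it may hold less often.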